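We begin with `CC[CH2:6][c:7]1c(C)n[n:5][n:1]1-[c:8]1[c:3]([Cl:2])cc(C(F)(F)F)c[c:4]1Cl`, molecule A. Walking in from the methyl end of its propyl chain, we reach C7 of a triazole ring, pass the neighbouring ring carbon with its methyl group, and come round through the ring nitrogens to N1, which joins C8 of a benzene ring carrying a trifluoromethyl group opposite C8. Of the four atoms beside the axis of molecule A, C4 bears a chlorine, C3 bears a chlorine, C7 bears a methylene carbon and N5 is bare. Energies and geometries come from OrbMol v2 (a neural network potential).

We move on to `O=C(O)c1ccc(N2CCC3(C=[C:10]([c:9]4c(C5CC5)o[n:16][c:17]4-[c:12]4[c:14](Cl)ccc[c:15]4[Cl:11])[CH2:13]3)CC2)cn1`, molecule B. From the carboxylic acid group we walk along a pyridine ring to the nitrogen of a piperidine ring, cross that ring to a spiro carbon shared with a cyclobutene ring, and leave the cyclobutene at C10, whose neighbouring ring carbon carries H13. C10-C9 takes us into an isoxazole ring with a cyclopropyl group on the carbon beyond C9, and C17 of that ring holds C12 of a benzene ring. Next to the axis of molecule B, C9 bears an alkene or imine carbon, N16 is bare, C14 bears a chlorine and C15 bears a chlorine. The group joined through C10-C9 of molecule B turns as well.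

Last comes `[H]/N=C(/N)N/N=[CH:18]/[c:19]1n2ccsc2[n:21][c:22]1-[c:20]1[cH:24]cc(Cl)c[c:25]1Cl`, molecule C. Starting at the guanidine group, we cross a nitrogen-nitrogen bond to the imine carbon that carries H18, then step to C19 of an imidazole ring fused to a thiazole ring. The neighbouring C22 holds C20 of a benzene ring with a chlorine opposite C20. Around C22-C20 of molecule C, N21 is bare, C19 bears an alkene or imine carbon, C24 bears a hydrogen and C25 bears a chlorine.

We now set the drawings side by side and look at what must pass what as the rings turn. In each the step is a turn around the bond linking two aromatic rings, through the plane. How do these barriers rank? Gas-phase electronic energy is meant, measured from the starting form.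

We find a barrier of 30.4 kcal/mol for molecule A. One starting conformer of each molecule was followed. At the saddle point C7 of molecule A faces C3 and N5 faces C4. At the transition state the twist about N1-C8 of molecule A comes to 4°; it is about 80° at the start and about 80° at the end. Where C7 of molecule A passes C3, H6···Cl2 closes to 2.40 Å at the saddle. The end of molecule A lies at 0.1 kcal/mol against the start, which counts as level. The potential imitates ωB97M-V with def2-TZVPD.

Turning to the next drawing, we read off a saddle point 21.8 kcal/mol above the start for molecule B. At the saddle point C9 of molecule B faces C15 and N16 faces C14. The twist of one ring against the other of molecule B moves from about 90° through 3° at the transition state to about 85°. At the transition state, where C9 of molecule B meets C15, H13···Cl11 is down to 2.80 Å. The end of molecule B lies at 0.0 kcal/mol against the start, which counts as level. A single saddle point was found in each molecule, and others may exist.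

On the last drawing we arrive at a 9.4 kcal/mol barrier for molecule C. At the saddle point C19 of molecule C faces C24 and N21 faces C25. The twist about C22-C20 of molecule C is about 75° at the start, 7° at the transition state and about 70° at the end. On the edge where C19 of molecule C faces C24, the closest contact at the transition state is H18···H24 at 1.85 Å. The end minus the start of molecule C is 0.1 kcal/mol, too little to call one the lower. The barriers rise in the order molecule C, molecule B, molecule A.

Looking back along the drawings, we see a triazole ring, an isoxazole ring and a fused pair of rings carrying the benzene rings, each with its own chain or ring system behind it. The molecules differ in more than the groups beside the axis.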